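The alkene `COC[CH:5]=[C:1](C)C` has two methyl groups on C1, and on C5 one hydrogen and a methoxymethyl group. Its partner `[CH:9]#[N+:4][NH-:7]` has one hydrogen on C9 and one on N7, with N4 between them; N4 carries the positive formal charge and N7 the negative one. The step as drawn is `[CH:9]#[N+:4][NH-:7].COC[CH:5]=[C:1](C)C>>COC[C@H:5]1[NH:7][N:4]=[CH:9][C:1]1(C)C`. The step drawn here, read from left to right, is a 1,3-dipolar cycloaddition of a nitrile imine to an alkene.

Which bonds must change? C9-C1 forms and joins the carbon end of the partner to the carbon with the two methyl groups. N7-C5 forms and joins the nitrogen end to the carbon with the methoxymethyl group. C1-C5 drops to a single bond, and C9-N4, drawn triple on the left, is drawn double on the right. The product holds a ring of five atoms, C1, C5, N7, N4 and C9, with both methyl groups on C1.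

Where do the energies come from? The saddle point and the minima on both sides were optimised at B3LYP-D3(BJ)/def2-SVP in the gas phase, and each further level here is a single point on those geometries. Two questions stay open: how high does the saddle point stand at each level, and what reaction energy goes with it? What follows is electronic energy at B3LYP-D3(BJ)/def2-SVP in the gas phase, with each barrier counted from the separated molecules, wherever nothing else is named. For the geometry's own level, the calculation places the saddle point at a 6.2 kcal/mol barrier in electronic energy above the separated molecules at B3LYP-D3(BJ)/def2-SVP in the gas phase. The reaction itself comes with a -63.0 kcal/mol reaction energy in electronic energy between the separate, relaxed molecules of the two sides at B3LYP-D3(BJ)/def2-SVP in the gas phase.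

What does B3LYP/6-31G(d) give on these geometries? On those geometries the saddle point stands at a 12.9 kcal/mol barrier in electronic energy above the separated molecules at B3LYP/6-31G(d)//B3LYP-D3(BJ)/def2-SVP in the gas phase. The reaction comes with a -57.3 kcal/mol reaction energy in electronic energy between the separate, relaxed molecules of the two sides at B3LYP/6-31G(d)//B3LYP-D3(BJ)/def2-SVP in the gas phase. Going from B3LYP-D3(BJ)/def2-SVP to B3LYP/6-31G(d)//B3LYP-D3(BJ)/def2-SVP, in electronic energy in the gas phase, raises the barrier, counted from the separated molecules, by 6.7 kcal/mol.

Three levels remain, and they share one basis set. What does PBE0-D3(BJ)/def2-TZVP assign to the step? The saddle point stands at an 8.6 kcal/mol barrier in electronic energy above the separated molecules at PBE0-D3(BJ)/def2-TZVP//B3LYP-D3(BJ)/def2-SVP in the gas phase. For the reaction there is a -66.7 kcal/mol reaction energy in electronic energy between the separate, relaxed molecules of the two sides at PBE0-D3(BJ)/def2-TZVP//B3LYP-D3(BJ)/def2-SVP in the gas phase. Going from B3LYP-D3(BJ)/def2-SVP to PBE0-D3(BJ)/def2-TZVP//B3LYP-D3(BJ)/def2-SVP, in electronic energy in the gas phase, raises the barrier, counted from the separated molecules, by 2.4 kcal/mol.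

And M06-2X/def2-TZVP? On the same geometries it yields an 11.1 kcal/mol barrier in electronic energy above the separated molecules at M06-2X/def2-TZVP//B3LYP-D3(BJ)/def2-SVP in the gas phase. The reaction carries a -65.5 kcal/mol reaction energy in electronic energy between the separate, relaxed molecules of the two sides at M06-2X/def2-TZVP//B3LYP-D3(BJ)/def2-SVP in the gas phase. Going from B3LYP-D3(BJ)/def2-SVP to M06-2X/def2-TZVP//B3LYP-D3(BJ)/def2-SVP, in electronic energy in the gas phase, raises the barrier, counted from the separated molecules, by 4.9 kcal/mol.

That leaves ωB97M-V/def2-TZVP. The same saddle point now stands at a 9.8 kcal/mol barrier in electronic energy above the separated molecules at ωB97M-V/def2-TZVP//B3LYP-D3(BJ)/def2-SVP in the gas phase. The two sides of the step are separated by a -68.8 kcal/mol reaction energy in electronic energy between the separate, relaxed molecules of the two sides at ωB97M-V/def2-TZVP//B3LYP-D3(BJ)/def2-SVP in the gas phase. Going from B3LYP-D3(BJ)/def2-SVP to ωB97M-V/def2-TZVP//B3LYP-D3(BJ)/def2-SVP, in electronic energy in the gas phase, raises the barrier, counted from the separated molecules, by 3.6 kcal/mol.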